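The hydrogen member: `O=[S@@:7]1[CH2:2][CH:4]=[CH:8][CH2:3][O:6]1>>O=[S:7]=[O:6].[CH2:2]=[CH:4][CH:8]=[CH2:3]`. The 3-chlorophenyl member: `O=[S@:7]1[CH2:2][C:4](c2cccc(Cl)c2)=[CH:8][CH2:3][O:6]1>>O=[S:7]=[O:6].Clc1cccc([C:4](=[CH2:2])[CH:8]=[CH2:3])c1`. One class holds both reactions shown: taken from left to right as drawn, either one is a retro-hetero-Diels-Alder loss of sulfur dioxide from a sultine to a diene.

The hydrogen member and the 3-chlorophenyl member share one ring and one set of bond changes. The left-hand side of each holds a single molecule, a ring of six atoms running S7, C2, C4, C8, C3, O6 and closing back on S7, with a double bond between C4 and C8 and a further oxygen atom doubly bonded to S7 outside the ring. The right-hand side of each holds two molecules: sulfur dioxide, identical for both members, and an open-chain diene with C2, C4, C8 and C3 in a row. C2-S7 and C3-O6 break, and the ring is gone. C2-C4 and C8-C3 each rise to a double bond, C4-C8 drops to a single bond, and O6-S7 rises to a double bond. The one changed group stands on C4: a hydrogen atom in the hydrogen member, a 3-chlorophenyl group in the 3-chlorophenyl member. On the left-hand side C4 is a ring carbon of the double bond, next to C2, which carries S7. On the right-hand side C4 is an inner carbon of the diene, between C2 and C8. The group therefore sits on an atom whose bonds change, next to an end of a bond that breaks.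

The reaction energies compared are electronic ones, for the gas phase; reactants and products keep the structures optimised at B3LYP-D3(BJ)/def2-SVP, at whichever level their energy is computed; either member's reaction energy is a difference between the separate, relaxed molecules of the two sides: right-hand side less left-hand side; two reaction energies within 1.0 kcal/mol of each other are too close to call; otherwise the more negative one is named as the lower. The hydrogen member's reaction energy at B3LYP/def2-SVP amounts to 8.2 kcal/mol, the 3-chlorophenyl member's to 10.3 kcal/mol; the hydrogen member's reaction energy is the lower of the two, by 2.1 kcal/mol. At B3LYP-D3(BJ)/def2-SVP the hydrogen member shows a reaction energy of 14.4 kcal/mol, the 3-chlorophenyl member one of 16.3 kcal/mol, so that the hydrogen member lies 1.9 kcal/mol lower. The 3-chlorophenyl member's reaction energy less the hydrogen member's equals the energy of an exchange on paper, in which the 3-chlorophenyl member's reaction runs forwards and the hydrogen member's backwards. On going from B3LYP/def2-SVP to B3LYP-D3(BJ)/def2-SVP the reaction energy of the hydrogen member shifts by +6.2 kcal/mol, the one of the 3-chlorophenyl member by +6.0 kcal/mol; the difference between the two changes by 0.2 kcal/mol, from +2.1 kcal/mol to +1.9 kcal/mol. In this class, where 306 pairs of 266 reactions are counted, one reaction energy shifts by 7.6 kcal/mol and a pair's difference by 0.2 kcal/mol (median sizes); in eight pairs out of ten the difference changes by 0.7 kcal/mol at most; 151 pairs can be ranked at B3LYP/def2-SVP, and at B3LYP-D3(BJ)/def2-SVP the ranking is unchanged in 142, reversed in none and lost, as too close, in 9; this pair was itself counted for the class. In the case of one more pair from this class, the difference at B3LYP/def2-SVP serves as the estimate at B3LYP-D3(BJ)/def2-SVP, to within 0.7 kcal/mol eight times out of ten; in 142 of the 151 ranked pairs the lower member stays the same; for a single reaction energy the median shift is 7.6 kcal/mol: at least twice a difference's 0.2 kcal/mol; what is measured is the change of level, not the error of either level. For this pair the rule is off by 0.2 kcal/mol, a miss within the 0.7 kcal/mol that covers eight pairs in ten; the ranking is the same both times: the hydrogen member lies lower at B3LYP/def2-SVP and at B3LYP-D3(BJ)/def2-SVP.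

How often such an estimate holds was counted on some computed cases of the class; for further cases it may hold less often.

The def2-SVP basis is too small for the bonds of oxidised sulfur. B3LYP-D3(BJ)/def2-SVP puts the reaction energies too high: on the same geometries ωB97M-V/def2-TZVP gives +8.8 kcal/mol for the hydrogen member and +10.0 kcal/mol for the 3-chlorophenyl member.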